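Question: how high is the barrier of the step below at each level of theory, and how far does each value lie from the value at the level of the geometry?

Answer: the azide `COC(=O)[N:4]=[N+:1]=[N-:2]` has N4 as its inner nitrogen, and N4 carries the methoxycarbonyl group. N1 is the central nitrogen and N2 the terminal one, with no substituent. The alkene `CCC[CH:7]=[CH2:6]` has a methylene end, C6, and its other alkene carbon, C7, carries a propyl chain. The reaction as drawn is `COC(=O)[N:4]=[N+:1]=[N-:2].CCC[CH:7]=[CH2:6]>>CCC[C@@H:7]1[N:2]=[N:1][N:4](C(=O)OC)[CH2:6]1`. Two bonds form, N4-C6 and N2-C7. C6-C7 drops to a single bond, and so does N4-N1. The product is a ring of five atoms, with the methoxycarbonyl group on N4 and the propyl chain on C7. The step drawn here, read from left to right, is a 1,3-dipolar cycloaddition of an azide to an alkene.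

At the saddle point the reacting atoms form a ring of five atoms. That structure and the minima on both sides were optimised at B3LYP-D3(BJ)/def2-SVP, and every other level here is a single point on those structures. How high is the barrier at the level of the geometry? What does each of the other levels give for this saddle point? And what is the reaction energy at each of them?

The level is B3LYP-D3(BJ)/def2-SVP in the gas phase, the energies are given in electronic energy and a barrier is counted from the separated molecules, unless something else is named. The calculation arrives at a barrier of 13.6 kcal/mol in electronic energy above the separated molecules at B3LYP-D3(BJ)/def2-SVP in the gas phase. The single points begin with a barrier of 17.4 kcal/mol in electronic energy above the separated molecules at B3LYP/6-31G(d)//B3LYP-D3(BJ)/def2-SVP in the gas phase. Next to it stands a barrier of 13.7 kcal/mol in electronic energy above the separated molecules at PBE0-D3(BJ)/def2-SVP//B3LYP-D3(BJ)/def2-SVP in the gas phase. Three single points remain, and all three use one basis set. They open with a barrier of 23.0 kcal/mol in electronic energy above the separated molecules at M06-2X/def2-TZVP//B3LYP-D3(BJ)/def2-SVP in the gas phase. Then come a barrier of 22.1 kcal/mol in electronic energy above the separated molecules at ωB97X-D/def2-TZVP//B3LYP-D3(BJ)/def2-SVP in the gas phase and a barrier of 20.7 kcal/mol in electronic energy above the separated molecules at ωB97M-V/def2-TZVP//B3LYP-D3(BJ)/def2-SVP in the gas phase.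

Now the other end of the path, the ring against the two separate molecules. The level of the geometry has a -30.9 kcal/mol reaction energy in electronic energy between the separate, relaxed molecules of the two sides at B3LYP-D3(BJ)/def2-SVP in the gas phase. The single points begin with a -27.7 kcal/mol reaction energy in electronic energy between the separate, relaxed molecules of the two sides at B3LYP/6-31G(d)//B3LYP-D3(BJ)/def2-SVP in the gas phase, and next comes a -38.6 kcal/mol reaction energy in electronic energy between the separate, relaxed molecules of the two sides at PBE0-D3(BJ)/def2-SVP//B3LYP-D3(BJ)/def2-SVP in the gas phase. The three levels with the common basis set open with a -30.1 kcal/mol reaction energy in electronic energy between the separate, relaxed molecules of the two sides at M06-2X/def2-TZVP//B3LYP-D3(BJ)/def2-SVP in the gas phase. Then come a -30.7 kcal/mol reaction energy in electronic energy between the separate, relaxed molecules of the two sides at ωB97X-D/def2-TZVP//B3LYP-D3(BJ)/def2-SVP in the gas phase and a -32.6 kcal/mol reaction energy in electronic energy between the separate, relaxed molecules of the two sides at ωB97M-V/def2-TZVP//B3LYP-D3(BJ)/def2-SVP in the gas phase.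

That leaves the second half of the question: how far does each barrier lie from the value at the level of the geometry? The levels are taken in the order used above. Going from B3LYP-D3(BJ)/def2-SVP to B3LYP/6-31G(d)//B3LYP-D3(BJ)/def2-SVP, in electronic energy in the gas phase, raises the barrier, counted from the separated molecules, by 3.8 kcal/mol. Next, going from B3LYP-D3(BJ)/def2-SVP to PBE0-D3(BJ)/def2-SVP//B3LYP-D3(BJ)/def2-SVP, in electronic energy in the gas phase, moves the barrier, counted from the separated molecules, by 0.1 kcal/mol: the two values count as about the same. For the three levels with the common basis set, going from B3LYP-D3(BJ)/def2-SVP to M06-2X/def2-TZVP//B3LYP-D3(BJ)/def2-SVP, in electronic energy in the gas phase, raises the barrier, counted from the separated molecules, by 9.4 kcal/mol. Then, going from B3LYP-D3(BJ)/def2-SVP to ωB97X-D/def2-TZVP//B3LYP-D3(BJ)/def2-SVP, in electronic energy in the gas phase, raises the barrier, counted from the separated molecules, by 8.5 kcal/mol. Finally, going from B3LYP-D3(BJ)/def2-SVP to ωB97M-V/def2-TZVP//B3LYP-D3(BJ)/def2-SVP, in electronic energy in the gas phase, raises the barrier, counted from the separated molecules, by 7.1 kcal/mol.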